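Notes to self on this step. Start at the reactant end of the path, with every bond as drawn in the bicyclic reactant: `CN(C)C(=O)[C:5]1=[CH:11][C@H:1]2[O:9][C:2](=O)[C@:4]1(Cl)[CH:7]=[CH:6]2`. Two bridgeheads, C1 and C4, hold it together. Three bridges run between them: C11 and C5, joined by a double bond; C6 and C7, joined by a double bond; and O9 with C2, the lactone link. The six carbons C1, C11, C5, C4, C7 and C6 form one six-membered ring, and O9 and C2 span that ring from C1 to C4. C2 is the carbonyl carbon, bonded to O9 and to C4. C1 carries a hydrogen and is bonded to O9, C11 and C6. C4 carries the chlorine and is bonded to C2, C5 and C7. The dimethylamide group stands on C5, next to C4. C6, C7 and C11 carry one hydrogen each.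

The whole step as drawn: `CN(C)C(=O)[C:5]1=[CH:11][C@H:1]2[O:9][C:2](=O)[C@:4]1(Cl)[CH:7]=[CH:6]2>>O=[C:2]=[O:9].CN(C)C(=O)[c:5]1[c:4](Cl)[cH:7][cH:6][cH:1][cH:11]1`. As drawn, from left to right, this step is a retro-Diels-Alder loss of carbon dioxide from the bicyclic adduct of a 2-pyrone and an alkyne.

Reading the two sides against each other, two bonds break, C4-C2 and C1-O9. The carbonyl oxygen on C2 goes along, so the molecule that leaves, `O=[C:2]=[O:9]`, holds C2, O9 and that oxygen, and O9-C2 rises to a double bond. The six-membered carbon ring remains as `CN(C)C(=O)[c:5]1[cH:11][cH:1][cH:6][cH:7][c:4]1Cl`, a benzene ring with the chlorine on C4 and the dimethylamide group on C5. The ring bonds C4-C7, C4-C5, C6-C1 and C1-C11, drawn single in the reactant, gain double-bond character.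

Now the path itself. For everything on it, the level is B3LYP-D3(BJ)/def2-SVP in the gas phase and the energies are given in electronic energy, unless something else is named; a barrier is counted from the minimum at the reactant end of the path. By bond order is meant the Wiberg bond order in the IAO basis, by charge the IAO charge.

Look at C4-C2 and C1-O9: at 25% of the stretch of the path in which the bonds change the electronic energy at B3LYP-D3(BJ)/def2-SVP in the gas phase is 12.2 kcal/mol above the minimum at the reactant end of the path, with C4-C2 at 1.75 Å (bond order 0.67), C1-O9 at 1.79 Å (0.60).

C1 and C4 are the ring atoms that carry these two bonds.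

Where does the transition state lie? The transition state lies at 35% of the stretch of the path in which the bonds change.

How far have the bond changes come there? Judged by how far the bond changes have come, the transition state is early.

How high does it stand? The calculation gives a barrier in electronic energy above the minimum at the reactant end of the path at B3LYP-D3(BJ)/def2-SVP in the gas phase that comes to 13.6 kcal/mol. Right beside it stands a barrier in electronic energy above the minimum at the reactant end of the path at ωB97M-V/def2-TZVP//B3LYP-D3(BJ)/def2-SVP in the gas phase that comes to 18.5 kcal/mol.

The path runs in one stage.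

Look again at C4-C2 and C1-O9: at 97% of the stretch of the path in which the bonds change the electronic energy at B3LYP-D3(BJ)/def2-SVP in the gas phase is 26.6 kcal/mol below the minimum at the reactant end of the path, with C4-C2 at 2.41 Å (bond order 0.07), C1-O9 at 2.29 Å (0.03).

The point at 97% of that stretch is not the path's end: its energy stands 33.2 kcal/mol above the minimum at the product end of the path. The step carries a -59.8 kcal/mol reaction energy in electronic energy between the minima at the two ends of the path at B3LYP-D3(BJ)/def2-SVP in the gas phase.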